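Which two new bonds does this pair have to make, and how high is the climb to make them? Start from the step as drawn: `c1ccc([C:6]#[N+:8][S-:4])cc1.C[C:5](c1ccoc1)=[CH2:9]>>C[C@@:5]1(c2ccoc2)[C:6](c2ccccc2)=[N:8][S:4][CH2:9]1`. The step drawn here, read from left to right, is a 1,3-dipolar cycloaddition of a nitrile sulfide to an alkene. Here partner A is `[S-:4][N+:8]#[C:6]c1ccccc1`, which bears S4, C6 and N8, and partner B is `[CH2:9]=[C:5](C)c1ccoc1`, which bears C5 and C9.

Read the structures. Partner A is a chain: a phenyl ring on C6, a triple bond between C6 and N8, then S4, with the formal positive charge on N8 and the negative one on S4. Partner B has a double bond between C5 and C9. C5 carries a methyl group and a furan ring, and C9 is a bare methylene end. Which ends pair up? The drawing settles that: C6-C5 forms and S4-C9 forms. C5-C9 drops to a single bond, and C6-N8 is drawn as a double bond in the product. The product is a five-membered ring with sulfur and nitrogen side by side.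

Now go to the transition state. How far apart are the reacting atoms there? The optimised structure has lengths of 2.30 Å for C6-C5 and 2.51 Å for S4-C9 at the transition state. For comparison, the path ends with C6-C5 at 1.55 Å at the product end of the path and S4-C9 at 1.84 Å.

How far has each new bond come? By bond order is meant the Wiberg bond order in the IAO basis, by charge the IAO charge, at B3LYP-D3(BJ)/def2-SVP. In the calculation, C6-C5 has made 29% of its change in bond order at the transition state, and S4-C9 has made 38% of its change in bond order. The two forming bonds have made 34% of their change in bond order on average, and the saddle point is early. And the multiple bonds being given up? The transition state carries a C6-N8 bond order of 2.14 at the transition state and a C5-C9 bond order of 1.49.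

Which partner gives electrons? Partner A has given up 0.04 e of charge at the transition state, and partner B has taken up 0.04 e of charge at the transition state. Look at the frontier orbitals as well: the gap from the HOMO of partner A to the LUMO of partner B at B3LYP-D3(BJ)/def2-SVP, 5.2 eV, is larger than the gap from the HOMO of partner B to the LUMO of partner A at B3LYP-D3(BJ)/def2-SVP, 4.1 eV.

Now to the energies. What follows is free energy (harmonic, 1 M) at ωB97M-V/def2-TZVP on geometries from B3LYP-D3(BJ)/def2-SVP in the gas phase, with each barrier counted from the separated molecules, wherever nothing else is named. What does it cost to bend each partner into shape? Computed, the electronic distortion energy of partner B at B3LYP-D3(BJ)/def2-SVP in the gas phase, 9.5 kcal/mol, is smaller than that of partner A, 19.5 kcal/mol. Against that stands an electronic interaction energy of -23.5 kcal/mol between the two distorted partners at the transition state at B3LYP-D3(BJ)/def2-SVP in the gas phase.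

So how high is the climb? The calculation puts it at a barrier of 21.2 kcal/mol in free energy (harmonic, 1 M) above the separated molecules at ωB97M-V/def2-TZVP//B3LYP-D3(BJ)/def2-SVP in the gas phase. And where does the step end? The path has a single stage. It closes with a reaction energy of -31.7 kcal/mol in free energy (harmonic, 1 M) between the separate, relaxed molecules of the two sides at ωB97M-V/def2-TZVP//B3LYP-D3(BJ)/def2-SVP in the gas phase.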